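`O=C(c1ccc([C:1]#[N+:6][S-:2])cc1)C(F)(F)F.[CH:9]#[CH:4]>>O=C(c1ccc(-[c:1]2[n:6][s:2][cH:4][cH:9]2)cc1)C(F)(F)F`

`COCc1ccc([C:1]#[N+:6][S-:2])cc1.[CH:9]#[CH:4]>>COCc1ccc(-[c:1]2[n:6][s:2][cH:4][cH:9]2)cc1`

Taken from left to right as drawn, the one reaction is a 1,3-dipolar cycloaddition of a nitrile sulfide to an alkyne and so is the other.

The trifluoroacetyl member and the methoxymethyl member share one reacting core. On the left-hand side of each stand two separate molecules: a para-disubstituted benzene ring carrying a nitrile sulfide unit, and acetylene. In that unit C1 is bonded to the benzene ring and joined by a triple bond to N6, which bears a formal positive charge; N6 is bonded to S2, which bears a formal negative charge. In acetylene a triple bond joins C9 and C4. On the right-hand side of each stands one molecule, a benzene ring linked to a five-membered ring of three carbons, one nitrogen and one sulfur. That molecule has C1-C9 and S2-C4 as new bonds, and they close the ring C1, N6, S2, C4, C9. No drawn bond between the labelled atoms is gone: C1-N6 and C9-C4, triple on the left-hand side, stand as ring bonds on the right-hand side, and the formal charges on N6 and S2 have disappeared.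

The one group that is changed sits on the benzene ring, at the carbon para to the one carrying C1, on both sides of each reaction. It stands on no atom whose bonds change and next to none, with the benzene ring between it and C1. In the trifluoroacetyl member it is a carbonyl carbon bearing a trifluoromethyl group; in the methoxymethyl member it is a methylene carbon bearing a methoxy group.

What is compared throughout is the electronic reaction energy at B3LYP-D3(BJ)/def2-SVP; lower means more negative or less positive, and a lower member is named only where the two differ by more than 1.0 kcal/mol; for both members the reaction energy is taken between the separate, relaxed molecules of the two sides, right-hand side less left-hand side; structures are not part of the comparison: reactants and products are the gas-phase ones in both media.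

For the reaction energy in the gas phase the calculation returns -83.9 kcal/mol for the trifluoroacetyl member and -82.2 kcal/mol for the methoxymethyl member; the trifluoroacetyl member's reaction energy is the lower of the two, by 1.7 kcal/mol.

The trifluoroacetyl member's reaction energy in a conductor-like polarizable continuum model of acetonitrile amounts to -80.9 kcal/mol, the methoxymethyl member's to -78.5 kcal/mol; the two differ by 2.4 kcal/mol, with the trifluoroacetyl member the lower.

The difference, the methoxymethyl member's reaction energy less the trifluoroacetyl member's, is what a formal exchange would cost or give: the methoxymethyl member's reaction forwards together with the trifluoroacetyl member's backwards.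

On going from the gas phase to the conductor-like model of acetonitrile the reaction energy of the trifluoroacetyl member shifts by +3.0 kcal/mol, the one of the methoxymethyl member by +3.7 kcal/mol; with its sign, the difference is +1.7 kcal/mol before and +2.4 kcal/mol after the change, 0.7 kcal/mol apart.

In this class, where 363 pairs of 281 reactions are counted, signs aside, the median is 3.5 kcal/mol for a reaction energy's shift and 0.4 kcal/mol for a difference's change, and 1.0 kcal/mol bounds the change in eight pairs out of ten; ranking is possible in the gas phase for 186 pairs: in the conductor-like model of acetonitrile the ranking comes out the same in 168, opposite in 6, too close to call in 12; this pair was itself counted.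

If a further pair from the class is to be judged, estimate the difference in the conductor-like model of acetonitrile by the one in the gas phase; eight times out of ten the two lie within 1.0 kcal/mol; the ranking is kept in 168 of 186 ranked pairs; for a single reaction energy the median shift is 3.5 kcal/mol, two times the difference's 0.4 kcal/mol or more; whether the continuum model is right in itself, these counts do not say.

The rule, applied to this pair, misses by 0.7 kcal/mol, within the 1.0 kcal/mol allowed; the trifluoroacetyl member stays the lower member, in the gas phase and in the conductor-like model of acetonitrile.

How often such an estimate holds was counted on some computed cases of the class; for further cases it may hold less often.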